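`COC(=O)[N-:6]/[N+:5](C)=[N:2]/C.C1CC1[C:9]#[CH:1]`

In the three-nitrogen chain a methyl group sits on N2, a second methyl group on N5 and a methoxycarbonyl group on N6, while in the alkyne a cyclopropyl group sits on C9 and a single hydrogen on the terminal carbon C1. The reaction as drawn is `COC(=O)[N-:6]/[N+:5](C)=[N:2]/C.C1CC1[C:9]#[CH:1]>>COC(=O)[N:6]1[N:5](C)[N:2](C)[C:9](C2CC2)=[CH:1]1`. On the left, the chain is `COC(=O)[N-:6]/[N+:5](C)=[N:2]/C`: N2 and N5 are joined by a double bond, N5 and N6 by a single bond, N5 carries a formal positive charge and N6 a formal negative charge. N2 carries no formal charge and stands at the opposite end of the chain from N6. Its partner is `C1CC1[C:9]#[CH:1]`, in which C9 and C1 are joined by a triple bond. The carbonyl carbon of the methoxycarbonyl group is bonded directly to N6 and the cyclopropyl group directly to C9, so each of these groups stands next to a reacting atom, and neither takes part in the bond changes as drawn.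

The product is `COC(=O)[N:6]1[N:5](C)[N:2](C)[C:9](C2CC2)=[CH:1]1`. Reading across the arrow, N2-C9 forms and N6-C1 forms, so two new bonds close a five-membered ring of N6, N5, N2, C9 and C1. N2-N5 drops to a single bond, and C9-C1 drops from a triple to a double bond. N5-N6 is drawn as a single bond on both sides of the arrow, and all three nitrogen atoms are neutral as drawn in the product. The three-membered ring of the cyclopropyl group and both methyl groups are unchanged as drawn. At the saddle point the reacting atoms form a ring of five atoms. How high is the barrier to closing this ring?

Each number in a solvent rests on single points at the gas-phase geometries, in electronic energy at B3LYP-D3(BJ)/def2-SVP, and is set against the gas phase; the barrier is counted from the complex of the two partners; up to 0.5 kcal/mol counts as about the same. The calculation gives this ring closure a barrier of 17.8 kcal/mol in the gas phase. C9 carries the cyclopropyl group and C1 its hydrogen in both the reactant and the product as drawn. Acetonitrile raises the barrier by 1.0 kcal/mol in the conductor-like model and raises it by 0.4 kcal/mol in SMD: the second counts as about the same as in the gas phase. Toluene raises the barrier by 0.5 kcal/mol in the conductor-like model and lowers it by 0.4 kcal/mol in SMD: both count as about the same as in the gas phase. Between the two solvents in the conductor-like model the barrier differs by 0.5 kcal/mol, which counts as about the same. N5 stands between N2 and N6 in both drawn structures, reactant and product. Charges are IAO charges. The labelled atoms are the chain nitrogens N2, N5 and N6 and the alkyne carbons C9 and C1; N2-C9 and N6-C1 form at them, N2-N5 drops to a single bond, C9-C1 drops from a triple to a double bond, and N5-N6 stays drawn as a single bond. At the transition state the labelled atoms bear 0.28 e less charge, signs aside, than at the reactant end of the path. Take 100 steps computed alike whose labelled atoms bear over 0.10 e less charge, signs aside, at the transition state: acetonitrile in the conductor-like model lowers the barrier in 31 of them, leaves it about the same in 35 and raises it in 34; this step is among the 34 with the higher barrier; in SMD acetonitrile leaves this step's barrier about the same.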